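Student: What bonds have to be made and broken in `c1ccc(CC[C@@:6]2([Cl:3])[N:1]=[N:9]2)cc1>>c1ccc(CC[C:6][Cl:3])cc1.[N:1]#[N:9]`, and what stands on each side?

Tutor: The drawing has no bond to make between atoms that were apart; the bonds to break are C6-N1 and C6-N9. Both join C6 to a nitrogen of the same ring. As drawn, from left to right, this step is a loss of dinitrogen from a diazirine to a carbene.

On the left stands one molecule, whose three-membered ring holds one carbon and two nitrogens joined by a double bond. C6, the ring carbon, carries Cl3 and a two-carbon chain, and that chain ends on a phenyl ring. C6 has four bonds there: two to the ring nitrogens, one to Cl3 and one to the chain. N1 and N9 carry no substituent: each is bonded to C6 and to the other nitrogen.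

On the right stand two molecules. One is dinitrogen, N1 and N9 alone, joined by a triple bond. The other is the carbene, in which C6 has two bonds, one to Cl3 and one to the chain, with the phenyl ring at the chain's far end. C6 bears no hydrogen on either side.

Each reaction energy is taken between the separate, relaxed molecules of the two sides; the comparison is of electronic energies in the gas phase; the two levels differ in how the energy is computed, not in the structures: the geometries are those of B3LYP-D3(BJ)/def2-SVP. This step's reaction energy reads 9.3 kcal/mol at B3LYP/def2-SVP and 14.2 kcal/mol at B3LYP-D3(BJ)/def2-SVP: the reaction energy shifts by +4.9 kcal/mol. Among the 107 steps counted for this class, the same change of level shifts the reaction energy by +3.3 kcal/mol in the median, by +2.5 kcal/mol to +4.5 kcal/mol in eight of ten; this step, one of those counted, lies over that span. Given a further step of the class, add 3.3 kcal/mol to its reaction energy at B3LYP/def2-SVP to estimate the one at B3LYP-D3(BJ)/def2-SVP, give or take 1.2 kcal/mol (how far that span reaches from its median); it is the shift's spread that the margin measures: how near either level comes to the true value is another matter. Worked on this step, 9.3 kcal/mol plus 3.3 kcal/mol makes 12.6 kcal/mol, against 14.2 kcal/mol at B3LYP-D3(BJ)/def2-SVP, 1.6 kcal/mol away, outside the margin. B3LYP-D3(BJ)/def2-SVP puts this step's reaction energy too high: on the same geometries ωB97M-V/def2-TZVP gives +7.8 kcal/mol.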